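`[CoH:4]<-1(<-[CH2:3]=[CH:1]1c1nn2c(nnc2CCC(=O)c2nc3c([nH]2)cccc3)s1)(<-[C-]#[O+])(<-[C-:5]#[O+])<-[C-]#[O+]`

Begin with what sits on the metal. Co4 carries the hydride H4, the alkene C1-C3 held side-on, and a set of carbonyl groups, among them the one whose carbon bears the label C5. On C1 hangs a fused pair of aromatic rings, a triazole sharing an edge with a thiadiazole, and a chain from that pair ends in a benzimidazole ketone. Here is the step you will follow: `[CoH:4]<-1(<-[CH2:3]=[CH:1]1c1nn2c(nnc2CCC(=O)c2nc3c([nH]2)cccc3)s1)(<-[C-]#[O+])(<-[C-:5]#[O+])<-[C-]#[O+]>>[Co:4]([CH2:3][CH2:1]c1sc2nnc(n2n1)CCC(c1[nH]c2c(cccc2)n1)=O)(<-[C-:5]#[O+])(<-[C-]#[O+])<-[C-]#[O+]`. The drawing shows an insertion of an alkene into a cobalt-hydrogen bond that gives the linear alkyl. How many carbonyls does the metal carry? In the starting complex Co4 holds three carbon monoxide ligands. Which atoms take part in the change? C1-H4 forms while Co4-H4 and Co4-C1 turn into an agostic contact. The source of both geometries and energies is OrbMol v2 (a neural network potential); OrbMol v2 imitates ωB97M-V/def2-TZVPD, and a small network trained at this level on similar steps corrected both geometries and energies.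

Now turn to what the drawing leaves open. How do the alkene and the hydride stand to each other before anything happens? The alkene starts lined up with the bond from Co4 to H4. Where does the carbonyl carbon go? At the start C5 stands opposite H4 on Co4, and at the end it stands beside H4. Has the hydrogen fully parted from the metal in the product? At the end H4 and C1 are held by Co4 in an agostic contact that is not drawn. Which spin state applies? The complex was computed as a singlet throughout. Were other placements of the carbonyls and the alkene on the table? One arrangement of the ligands was computed. And did the ketone or the fused rings get a turn? No other reactive group of the molecule was examined.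

Let the lengths speak next, starting with the new bond. C1-H4 moves from 1.60 Å at the top of the barrier to 1.16 Å in the final form. What happens to the hydride on the metal? Co4-H4 moves from 1.48 Å through 1.50 Å at the top of the barrier to 1.78 Å. What does C1 do at the metal? Co4-C1 comes to 2.11 Å at the top of the barrier, against 2.16 Å in the starting form and 2.23 Å in the final form. And C3, which stays on cobalt? Co4-C3 is 2.06 Å at the top of the barrier and 1.96 Å in the final form. What becomes of the old alkene? In the starting form C1-C3 is 1.37 Å, at the top of the barrier 1.41 Å, in the final form 1.51 Å. Which angles frame the travelling hydrogen at the transition state? At the top of the barrier the angle C3-Co4-H4 comes to 89°, and the angle Co4-H4-C1 is 86° at the top of the barrier.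

Last come the energies. Barriers count from the starting minimum, in gas-phase electronic energy. The insertion takes a climb of 4.6 kcal/mol to the saddle point. A single initial conformer lies behind the barrier. How does the balance end? The second minimum sits 4.0 kcal/mol below the first. The final form faces a barrier that comes to 8.6 kcal/mol for the way back. Keep this in mind as you read these values: zero-point energy is missing from the electronic energies, while a hydrogen moves in this step. The drawing fixed which carbon ends on cobalt, and the calculation did not choose it.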